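The forecaster thought of a dipolar cycloaddition on seeing these two structures. I start from that thought. Partner A is `C/[N+:1]([O-:3])=[N:4]/c1ccccc1`, which bears N1, O3 and N4, and partner B is `C[C:5]#[C:2]C`, which bears C2 and C5. Now I read the drawing. N1 carries a methyl group, O3 and a formal positive charge. O3 carries the formal negative charge. N4 carries the phenyl group. C2 and C5 each carry a methyl group and share a triple bond. Two bonds form: N4-C5 and O3-C2. N4-N1 drops to a single bond. The product ring has five atoms: N1, O3, C2, C5 and N4. C5-C2 is drawn double there.

The forecaster thought the azoxy unit would be a weak dipole. It reasoned that delocalisation over the nitrogen-nitrogen bond and into the phenyl ring would stabilise the charge separation. It reasoned that the alkyne would be an unactivated partner with no withdrawing group, and that the donor-acceptor match would be poor. The forecaster concluded that the barrier would stand above those of common nitrone or azide additions. It expected O3-C2 to be the closer contact because the oxygen end would be the smaller and more nucleophilic terminus. It expected N4-C5 to be the wider contact because the lone pair on N4 would be delocalised into the phenyl ring. The forecaster reasoned that both contacts would be compressed enough to make the transition state central.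

Now to the calculation. It locates a saddle point with a single imaginary frequency of 473i cm-1. The path runs in one stage. The reacting atoms there form a ring of five atoms. I measure the nitrogen end. The optimised structure has N4-C5 at 2.15 Å at the transition state. The forecast of 2.25 Å for N4-C5 was 0.10 Å too long, which counts as a hit. I measure the oxygen end. The computed contact is O3-C2 at 1.95 Å. The forecast of 2.05 Å for O3-C2 was 0.10 Å too long, which counts as a hit. The finished ring has N4-C5 at 1.46 Å at the product end of the path and O3-C2 at 1.38 Å.

Next I need heights. Unless something else is named, an energy here is an electronic energy at ωB97M-V/def2-TZVP on geometries from B3LYP-D3(BJ)/def2-SVP in the gas phase, and a barrier is counted from the separated molecules. The whole step carries a reaction energy of -35.0 kcal/mol in electronic energy between the separate, relaxed molecules of the two sides at ωB97M-V/def2-TZVP//B3LYP-D3(BJ)/def2-SVP in the gas phase. What does it cost to reach the saddle point's shape? The electronic distortion energy of partner B at B3LYP-D3(BJ)/def2-SVP in the gas phase, 15.2 kcal/mol, is smaller than that of partner A, 23.5 kcal/mol. Against that cost stands an electronic interaction energy of -16.8 kcal/mol between the two distorted partners at the transition state at B3LYP-D3(BJ)/def2-SVP in the gas phase. Now the climb itself. The barrier in electronic energy above the separated molecules in the gas phase, always with the saddle point and the minima on both sides as optimised at B3LYP-D3(BJ)/def2-SVP, comes to 21.8 kcal/mol at B3LYP-D3(BJ)/def2-SVP, 29.9 kcal/mol at B3LYP/6-31G(d), 28.6 kcal/mol at M06-2X/def2-TZVP, 21.4 kcal/mol at PBE0-D3(BJ)/def2-SVP and 26.5 kcal/mol at ωB97M-V/def2-TZVP. The blind forecast of 31.0 kcal/mol for the barrier in electronic energy above the separated molecules at ωB97M-V/def2-TZVP//B3LYP-D3(BJ)/def2-SVP in the gas phase was 4.5 kcal/mol too high.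

I turn to the electrons. Which orbital pair lies closest? The gap from the HOMO of partner B to the LUMO of partner A at B3LYP-D3(BJ)/def2-SVP, 4.9 eV, is smaller than the gap from the HOMO of partner A to the LUMO of partner B at B3LYP-D3(BJ)/def2-SVP, 7.8 eV. The bond orders are of Wiberg's kind, in the IAO basis and the charges are IAO charges, at B3LYP-D3(BJ)/def2-SVP. Which way does charge move? Partner B has given up 0.10 e of charge at the transition state, and partner A has taken up 0.10 e of charge at the transition state. I look at the new bonds: N4-C5 with a bond order of 0.35 at the transition state and O3-C2 with a bond order of 0.41. The bonds of the old skeleton stand as N4-N1 with a bond order of 1.30, C5-C2 with a bond order of 2.31 and N1-O3 with a bond order of 1.20. How far have the new bonds come? N4-C5 has made 36% of its change in bond order, and O3-C2 has made 40% of its change in bond order. The two forming bonds have made 38% of their change in bond order on average, with a synchronicity of 0.95 at the transition state. The blind forecast that the transition state would be central does not hold: this is an early transition state.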